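Question: when the two molecules drawn here combine, which bonds are new, which are gone, and what does the calculation give for this step and for its class? In `[CH:5]#[N+:8][CH2-:2]`, C5 carries one hydrogen and a triple bond to N8, N8 bears the formal positive charge, and C2 is a methylene end with the formal negative charge. In `C[C:3]#[C:7]c1ccoc1`, a methyl group sits on C3 and a furan ring sits on C7, attached through a ring carbon that is not bonded to the ring oxygen. The product is `C[C:3]1=[C:7](c2ccoc2)[CH2:2][N:8]=[CH:5]1`. The step drawn here, read from left to right, is a 1,3-dipolar cycloaddition of a nitrile ylide to an alkyne. Two bonds form: C5-C3 joins the hydrogen-bearing end of the ylide to the methyl-bearing alkyne carbon, and C2-C7 joins the methylene end to the furan-bearing alkyne carbon. No bond breaks outright. The C3-C7 triple bond drops to a double bond. The carbon-nitrogen triple bond of the ylide appears in the product as a double bond, and neither formal charge remains in the drawing. The product holds one new five-membered ring, with nitrogen as its only heteroatom. In that ring, C2 stands between C7 and N8, and C5 stands between C3 and N8. A reaction energy is the difference between the separate, relaxed molecules of the two sides; only the level of the energy changes: the geometries are those of B3LYP-D3(BJ)/def2-SVP; electronic energies in the gas phase are used throughout. This step's reaction energy reads -91.0 kcal/mol at B3LYP-D3(BJ)/def2-SVP and -85.8 kcal/mol at B3LYP-D3(BJ)/def2-TZVP, a shift of +5.2 kcal/mol. Among the 296 steps counted for this class, the median shift is +5.6 kcal/mol, with eight of ten between +5.1 kcal/mol and +6.4 kcal/mol; this step is among those counted and lies inside that span. With a further step of this class in hand, add 5.6 kcal/mol to the value at B3LYP-D3(BJ)/def2-SVP, and the result estimates its reaction energy at B3LYP-D3(BJ)/def2-TZVP, allowing 0.8 kcal/mol, that span's farthest reach from its median; what the margin covers is the shift's spread among the counted steps, not the error of either level. Applied to this step, the rule turns -91.0 kcal/mol into -85.4 kcal/mol (plus 5.6 kcal/mol); the calculation at B3LYP-D3(BJ)/def2-TZVP has -85.8 kcal/mol, a gap of 0.4 kcal/mol, inside the margin.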